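How high is the barrier for this step, and how far does the number differ from one level of theory to another?

Start from the structures: `O=[N+]([O-])c1cccc(-c2cc[c:5](-[c:2]3[n:6][o:8][c:3](=O)[o:1]3)cc2)c1>>O=[C:3]=[O:8].O=[N+]([O-])c1cccc(-c2cc[c:5]([N:6]=[C:2]=[O:1])cc2)c1`. On the left, a five-membered ring holds C2, N6, O8, C3 and O1. C2 carries the aryl carbon C5, and the benzene ring of C5 bears a nitrophenyl group in the para position. C3 carries a carbonyl oxygen and has O8 and O1 as its neighbours in the ring. N6 stands between C2 and O8. On the right, C5 is bonded to N6, and N6, C2 and O1 make up the isocyanate, while C3 leaves with O8 and the carbonyl oxygen as carbon dioxide. So C5-N6 forms, while C5-C2, N6-O8 and C3-O1 break. C2-O1 rises to a double bond and O8-C3 rises to a double bond. The step drawn here, read from left to right, is a loss of carbon dioxide from a dioxazolone to an isocyanate (the Lossen type).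

Two questions stand open. How high is the saddle point of this step, and how far does the number differ from level to level? The saddle point and the minima on both sides were optimised at B3LYP-D3(BJ)/def2-SVP, and every other level named here is a single point on those geometries. Energies are given in electronic energy at B3LYP-D3(BJ)/def2-SVP in the gas phase, unless something else is named, and a barrier is counted from the reactant at its lowest located minimum. The saddle point of the step stands at a barrier of 42.3 kcal/mol in electronic energy above the reactant at its lowest located minimum at B3LYP-D3(BJ)/def2-SVP in the gas phase. The step as a whole comes to a reaction energy of -41.4 kcal/mol in electronic energy between the separate, relaxed molecules of the two sides at B3LYP-D3(BJ)/def2-SVP in the gas phase.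

Keep the functional and change the basis set, and the calculation yields a barrier of 37.8 kcal/mol in electronic energy above the reactant at its lowest located minimum at B3LYP-D3(BJ)/def2-TZVP//B3LYP-D3(BJ)/def2-SVP in the gas phase. The step as a whole carries a reaction energy of -45.1 kcal/mol in electronic energy between the separate, relaxed molecules of the two sides at B3LYP-D3(BJ)/def2-TZVP//B3LYP-D3(BJ)/def2-SVP in the gas phase. In electronic energy in the gas phase, the change from B3LYP-D3(BJ)/def2-SVP to B3LYP-D3(BJ)/def2-TZVP//B3LYP-D3(BJ)/def2-SVP lowers the barrier, counted from the reactant at its lowest located minimum, by 4.5 kcal/mol.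

And how high is the saddle point with another functional, at M06-2X/def2-TZVP? There the step has a barrier of 49.8 kcal/mol in electronic energy above the reactant at its lowest located minimum at M06-2X/def2-TZVP//B3LYP-D3(BJ)/def2-SVP in the gas phase. From one side to the other it has a reaction energy of -39.9 kcal/mol in electronic energy between the separate, relaxed molecules of the two sides at M06-2X/def2-TZVP//B3LYP-D3(BJ)/def2-SVP in the gas phase. In electronic energy in the gas phase, the change from B3LYP-D3(BJ)/def2-SVP to M06-2X/def2-TZVP//B3LYP-D3(BJ)/def2-SVP raises the barrier, counted from the reactant at its lowest located minimum, by 7.5 kcal/mol.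

What about PBE0-D3(BJ)/def2-TZVP? These single points yield a barrier of 47.0 kcal/mol in electronic energy above the reactant at its lowest located minimum at PBE0-D3(BJ)/def2-TZVP//B3LYP-D3(BJ)/def2-SVP in the gas phase. For the whole step they yield a reaction energy of -37.1 kcal/mol in electronic energy between the separate, relaxed molecules of the two sides at PBE0-D3(BJ)/def2-TZVP//B3LYP-D3(BJ)/def2-SVP in the gas phase. In electronic energy in the gas phase, the change from B3LYP-D3(BJ)/def2-SVP to PBE0-D3(BJ)/def2-TZVP//B3LYP-D3(BJ)/def2-SVP raises the barrier, counted from the reactant at its lowest located minimum, by 4.7 kcal/mol.

The remaining level, ωB97X-D/def2-SVP, pairs another functional with the basis set of the geometry's own level. Here the saddle point stands at a barrier of 49.5 kcal/mol in electronic energy above the reactant at its lowest located minimum at ωB97X-D/def2-SVP//B3LYP-D3(BJ)/def2-SVP in the gas phase. The step as a whole comes to a reaction energy of -40.2 kcal/mol in electronic energy between the separate, relaxed molecules of the two sides at ωB97X-D/def2-SVP//B3LYP-D3(BJ)/def2-SVP in the gas phase. In electronic energy in the gas phase, the change from B3LYP-D3(BJ)/def2-SVP to ωB97X-D/def2-SVP//B3LYP-D3(BJ)/def2-SVP raises the barrier, counted from the reactant at its lowest located minimum, by 7.1 kcal/mol.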